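The bonds to be made and broken can be read off the labelled drawing: `[H]/N=[C:3](\[O:2]C)[C:6](=C)/[CH:4]=N/[H]>>[H]/N=[CH:4]/[O:2]C.C=[C:6]=[C:3]=N`. A carbon-oxygen bond forms, a carbon-carbon bond breaks, a carbon-oxygen bond breaks and a carbon-carbon single bond becomes a double bond: this step and the other members of its class, steps that start from one molecule, taken from two public data sets and computed anew, share this pattern of bonds. The class takes in which changing bonds share an atom and leaves out all else in a structure; in size the members go up to 10 non-hydrogen atoms.

The reactant has no ring. Its centre is C6, which carries a methylene end by a double bond and is joined by single bonds to C3 and to C4. C3 bears a nitrogen by a double bond, and that nitrogen has one hydrogen. C3 also bears O2, the oxygen of a methoxy group. C4 bears one hydrogen and a second nitrogen by a double bond, and this nitrogen has one hydrogen as well. C3 and C4 are linked only through C6, and O2 starts out bonded to C3 and to the methyl carbon, with no bond to C4.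

The methoxy group changes its carbon: C3-O2 breaks and C4-O2 forms. C6-C4 breaks in the same step, and C3-C6 rises to a double bond. At the saddle point, C3, O2, C4 and C6 form a ring of four atoms.

The step gives two molecules. In `[H]/N=[CH:4]/[O:2]C`, C4 bears its hydrogen, its nitrogen and O2, through the new C4-O2 bond. In `C=[C:6]=[C:3]=N`, C3 has lost its oxygen and bears a double bond on each side, one to its nitrogen and one to C6, and C6 has its other double bond to the methylene end.

B3LYP-D3(BJ)/def2-SVP for energies, geometries and harmonic frequencies alike, an ideal gas at 298.15 K and 1 atm; in this class one molecule passes through the saddle point, and barriers count from the minimum at the reactant end of the path. The Gibbs free energy of activation is the electronic barrier plus the changes in zero-point energy and thermal enthalpy, plus the entropy term, which is minus the temperature times the change in entropy. The electronic barrier of this step, 81.1 kcal/mol, becomes 77.1 kcal/mol in free energy: the correction amounts to -4.0 kcal/mol. By itself the entropy term is -0.1 kcal/mol: on one molecule's way to the saddle point, translation and nearly all rotation stay as they were. Counted over 325 of the class's steps, the correction has a median of -2.8 kcal/mol; the middle four fifths reach from -4.6 kcal/mol to -1.5 kcal/mol; the step told here lies inside that range. A margin of 1.8 kcal/mol around the electronic barrier less 2.8 kcal/mol took in at least four in five of these steps: keep it for a further step. The rule's answer for this step is 78.3 kcal/mol, the calculated barrier 77.1 kcal/mol; they part by 1.2 kcal/mol: inside the margin.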